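The drawing to start from is `C=C[C:6]#[N+:9][O-:7].CCOC(=O)[C:4]#[CH:5]>>C=C[c:6]1[n:9][o:7][c:4](C(=O)OCC)[cH:5]1`. In the left partner, C6 carries a vinyl group and is joined to N9, and N9 is joined to O7. N9 bears the formal positive charge and O7 the formal negative one. In the right partner, C4 carries the ethyl ester group, and C5 is the open end of the alkyne with its single hydrogen. As drawn, from left to right, this step is a 1,3-dipolar cycloaddition of a nitrile oxide to an alkyne.

Read the bonds off the drawing next. The new bonds are C6-C5 and O7-C4, and they close a five-membered ring made of C6, N9, O7, C4 and C5. Nothing leaves: every heavy atom of both partners is still there in the product. The vinyl group stays on C6 and the ester group stays on C4, both outside the ring.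

What would a chemist at the drawing board make of that? The forecaster reasoned that the ester group would lower the empty orbital of the alkyne. It reasoned that the vinyl group would raise the filled orbital of the dipole and ease the barrier a little. The forecaster judged that an addition of this kind should go easily. On the energy released, one would expect a strongly negative reaction energy because two pi bonds are traded for two sigma bonds and an aromatic ring appears.

Now for the numbers. To fix the terms, unless the sentence names something else, read every energy as electronic energy at ωB97M-V/def2-TZVP on geometries from B3LYP-D3(BJ)/def2-SVP in the gas phase and every barrier as measured from the separated molecules. The calculation arrives at a barrier that comes to 12.8 kcal/mol in electronic energy above the separated molecules at ωB97M-V/def2-TZVP//B3LYP-D3(BJ)/def2-SVP in the gas phase. The blind forecast of 12.0 kcal/mol for the barrier in electronic energy above the separated molecules at ωB97M-V/def2-TZVP//B3LYP-D3(BJ)/def2-SVP in the gas phase lies 0.8 kcal/mol under the calculated value and counts as a hit.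

That figure depends on the method used on the fixed structures. The barrier in electronic energy above the separated molecules in the gas phase, always with the saddle point and the minima on both sides as optimised at B3LYP-D3(BJ)/def2-SVP, comes to 8.0 kcal/mol at B3LYP-D3(BJ)/def2-SVP, 12.2 kcal/mol at B3LYP/6-31G(d), 12.1 kcal/mol at M06-2X/6-31G(d) and 12.8 kcal/mol at ωB97M-V/def2-TZVP. Set beside the level that made the geometries, in electronic energy in the gas phase, the change from B3LYP-D3(BJ)/def2-SVP to B3LYP/6-31G(d)//B3LYP-D3(BJ)/def2-SVP raises the barrier, counted from the separated molecules, by 4.2 kcal/mol. Then, in electronic energy in the gas phase, the change from B3LYP-D3(BJ)/def2-SVP to M06-2X/6-31G(d)//B3LYP-D3(BJ)/def2-SVP raises the barrier, counted from the separated molecules, by 4.1 kcal/mol.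

Solvent comes last, in four continuum settings. In the first, the barrier, counted from the separated molecules, moves by 0.7 kcal/mol on the way from the gas phase into a conductor-like polarizable continuum model of acetonitrile, at B3LYP-D3(BJ)/def2-SVP, in electronic energy: the two values count as about the same. In the second, the barrier, counted from the separated molecules, moves by 0.2 kcal/mol on the way from the gas phase into the SMD (solvation model based on density) continuum model of acetonitrile, at B3LYP-D3(BJ)/def2-SVP, in electronic energy: the two values count as about the same. In the third, the barrier, counted from the separated molecules, moves by 0.5 kcal/mol on the way from the gas phase into a conductor-like polarizable continuum model of toluene, at B3LYP-D3(BJ)/def2-SVP, in electronic energy: the two values count as about the same. In the fourth, the barrier, counted from the separated molecules, moves by 0.8 kcal/mol on the way from the gas phase into the SMD (solvation model based on density) continuum model of toluene, at B3LYP-D3(BJ)/def2-SVP, in electronic energy: the two values count as about the same.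

That leaves the far side of the saddle point, where the ring stands finished. The step closes with a -87.8 kcal/mol reaction energy in electronic energy between the separate, relaxed molecules of the two sides at ωB97M-V/def2-TZVP//B3LYP-D3(BJ)/def2-SVP in the gas phase. The blind forecast of -72.0 kcal/mol for the reaction energy in electronic energy between the separate, relaxed molecules of the two sides at ωB97M-V/def2-TZVP//B3LYP-D3(BJ)/def2-SVP in the gas phase lies 15.8 kcal/mol over the calculated value. The path itself has a -83.1 kcal/mol reaction energy in electronic energy between the minima at the two ends of the path at ωB97M-V/def2-TZVP//B3LYP-D3(BJ)/def2-SVP in the gas phase. The same path also has a -76.5 kcal/mol reaction energy in electronic energy between the minima at the two ends of the path at B3LYP-D3(BJ)/def2-SVP in the gas phase.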